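How high is the barrier when a ruthenium hydride passes two hydrogens to this aldehyde? Here is the step, from a propynyl bithiophene carbaldehyde and a ruthenium hydride complex to the primary alcohol and the amido complex: `CC#Cc1ccc(-c2ccc([CH:3]=[O:1])s2)s1.[RuH:6]<-1<-2<-3<-4<-56(<-[cH]7[c]5([cH]4[c]3(C)[cH]2[c]17C)C)<-[NH2:4]CC[N]6S(C)(=O)=O>>CC#Cc1ccc(-c2ccc([CH2:3][OH:1])s2)s1.[Ru:6]<-1<-2<-3<-4<-56(<-[c]7([cH]1[c]2([cH]5[c]4([cH]37)C)C)C)[N](CC[NH:4]6)S(=O)(C)=O`

The step is the reduction of a carbonyl group by a ruthenium hydride and the amine bound beside it. In the drawing C3-H6 and O1-H4 form while Ru6-H6 and N4-H4 break. Energies and structures are those of OrbMol v2, a neural network potential. In the starting complex Ru6 bears mesitylene and a mesylated ethylenediamine. On the drawing, H6 sits on Ru6, H4 sits on N4, and C3 carries O1 and a thiophene ring, whose neighbouring thiophene ends in a propynyl group. This is one step of the cycle, from a complex taken as already formed. At the start and at the end the two molecules make up a single complex. The aromatic ring on C3 points away from the ring ligand of Ru6, and the opposite arrangement was not computed.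

The forecaster was given the drawing, the kind of step, the method and a note on the starting form, and no number. The forecaster reasoned that H6 moved first, with H4 following in one asynchronous step, and it judged C3 a fairly poor acceptor, the electron-rich bithiophene donating into the carbonyl. It expected the loss of that conjugation on reduction to raise both the barrier and the reaction energy against a simple aliphatic aldehyde. It judged that the pull of the sulfonyl group on the metal and the added acidity of H4 largely offset each other, with a stronger hydrogen bond from H4 to O1 helping to organise the start. It reasoned that counting from a bound minimum already included the association of the pair, which raised the barrier, and it allowed no stabilising contact between the arene and the aromatic ring. It expected the product, an electron-poor amido metal centre holding the alcohol through a strong hydrogen bond from the hydroxyl to N4, to lie a little uphill. It also expected hydride transfer at the transition state to be well advanced in energy but early in geometry, with the distance from C3 to H6 still long and Ru6-H6 stretched only modestly.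

Now the calculation. OrbMol v2 approximates ωB97M-V/def2-TZVPD; a small network trained at that level on similar steps corrected the electronic energies. Zero-point energy is left out of the electronic energies, while a hydrogen moves in this step. The scale is gas-phase electronic energy, from the starting form. The step climbs a 16.6 kcal/mol barrier. The start is one located arrangement of the partners, in one conformer, which need not be the lowest. The guess for the barrier, 9.5 kcal/mol, was 7.1 kcal/mol too low. The step ends 2.5 kcal/mol above its start, which leaves 14.1 kcal/mol for the reverse step. For the end minus the start the forecast came to 3.0 kcal/mol, 0.5 kcal/mol too high.

The hydride still bridges metal and carbon at the transition state, nearer to carbon, while the proton is on the move. C3-H6 is 1.21 Å at the saddle, and Ru6-H6 is 1.93 Å at the saddle. For C3-H6 at the saddle point the forecast stood at 1.60 Å, 0.39 Å too long. On Ru6-H6 at the saddle point the forecaster said 1.72 Å, which is 0.21 Å too short. O1-H4 is 1.39 Å at the transition state, and at the saddle point N4-H4 reads 1.14 Å. O1-C3 is 1.33 Å in the transition state, and Ru6-N4 is 2.09 Å in the transition structure. The angle Ru6-H6-C3 measures 149° in the transition state, and at the transition state the angle N4-H4-O1 comes to 167°. Bond lengths at the start and the end are left out, as too few were checked. The path runs through to the alcohol, and it is less sure that no ion pair, with the hydride alone moved, lies on the way behind a saddle point of its own.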